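`CC[c:1]1o[cH:5][cH:6][cH:3]1.c1coc(C[CH:8]=[O:4])c1`

An ethyl group sits on C1 of one furan ring, next to the ring oxygen, and a methylene link to a second furan ring sits on the aldehyde carbon C8: `CC[c:1]1o[cH:5][cH:6][cH:3]1.c1coc(C[CH:8]=[O:4])c1>>CC[C@@:1]12O[C@@H:5]([CH:6]=[CH:3]1)[O:4][C@H:8]2Cc1ccco1`. Across that ring oxygen from C1, C5 carries a hydrogen. The step drawn here, read from left to right, is a hetero-Diels-Alder reaction of a diene with a heterodienophile. Two bonds form, C1-C8 and C5-O4. C8-O4 drops to a single bond, C3-C6 rises to a double bond, and C1-C3 and C6-C5 drop to single bonds. At the transition state the reacting atoms form a ring of six atoms, in the endo shape.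

The forecaster reasoned that the furan ring would give up a special stabilisation. It thought the aldehyde a poor partner for a furan. It expected the two new bonds in a bicyclic frame to recover little. The forecaster concluded that the climb would be hard, and it expected a slightly endothermic reaction.

The setting, unless another is named: electronic energy, ωB97M-V/def2-TZVP//B3LYP-D3(BJ)/def2-SVP, the gas phase, with a barrier measured from the separated molecules. The saddle point comes out with a barrier of 20.8 kcal/mol above the separated molecules, in electronic energy at ωB97M-V/def2-TZVP//B3LYP-D3(BJ)/def2-SVP in the gas phase. As for the barrier, the blind forecast of 32.0 kcal/mol for the barrier in electronic energy above the separated molecules at ωB97M-V/def2-TZVP//B3LYP-D3(BJ)/def2-SVP in the gas phase was 11.2 kcal/mol too high.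

Zero-point energy enters next, with a barrier of 22.8 kcal/mol above the separated molecules, in electronic energy with zero-point energy at ωB97M-V/def2-TZVP//B3LYP-D3(BJ)/def2-SVP in the gas phase. The enthalpy of activation is the heat content of the saddle point minus that of the separated molecules, with zero-point and thermal motion counted in. Here the calculation has a barrier of 21.8 kcal/mol above the separated molecules, in enthalpy at ωB97M-V/def2-TZVP//B3LYP-D3(BJ)/def2-SVP in the gas phase. The step to free energy brings a barrier of 37.3 kcal/mol above the separated molecules, in free energy (harmonic, 1 atm) at ωB97M-V/def2-TZVP//B3LYP-D3(BJ)/def2-SVP in the gas phase. The low modes, treated after Grimme, give a barrier of 37.5 kcal/mol above the separated molecules, in free energy (low modes after Grimme, 1 atm) at ωB97M-V/def2-TZVP//B3LYP-D3(BJ)/def2-SVP in the gas phase. A change of standard state brings a barrier of 35.4 kcal/mol above the separated molecules, in free energy (harmonic, 1 M) at ωB97M-V/def2-TZVP//B3LYP-D3(BJ)/def2-SVP in the gas phase. The same change on the Grimme treatment brings a barrier of 35.6 kcal/mol above the separated molecules, in free energy (low modes after Grimme, 1 M) at ωB97M-V/def2-TZVP//B3LYP-D3(BJ)/def2-SVP in the gas phase.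

Now the electronic energy again, on unchanged geometries. One set of structures, the saddle point and the minima on both sides as optimised at B3LYP-D3(BJ)/def2-SVP, gives a barrier in electronic energy above the separated molecules in the gas phase of 19.9 kcal/mol at B3LYP-D3(BJ)/def2-SVP, 18.3 kcal/mol at B3LYP-D3(BJ)/6-31G(d), 18.7 kcal/mol at PBE0-D3(BJ)/def2-TZVP, 21.4 kcal/mol at ωB97X-D/6-311+G(d,p) and 20.8 kcal/mol at ωB97M-V/def2-TZVP. Each of the other levels can be set against the one used for the geometries. With B3LYP-D3(BJ)/def2-SVP as the reference, B3LYP-D3(BJ)/6-31G(d)//B3LYP-D3(BJ)/def2-SVP gives a barrier, counted from the separated molecules, that is 1.6 kcal/mol lower, in electronic energy in the gas phase. Next, with B3LYP-D3(BJ)/def2-SVP as the reference, PBE0-D3(BJ)/def2-TZVP//B3LYP-D3(BJ)/def2-SVP gives a barrier, counted from the separated molecules, that is 1.2 kcal/mol lower, in electronic energy in the gas phase. Then, with B3LYP-D3(BJ)/def2-SVP as the reference, ωB97X-D/6-311+G(d,p)//B3LYP-D3(BJ)/def2-SVP gives a barrier, counted from the separated molecules, that is 1.5 kcal/mol higher, in electronic energy in the gas phase.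

The path ends at a 3.8 kcal/mol reaction energy between the minima at the two ends of the path, in electronic energy at ωB97M-V/def2-TZVP//B3LYP-D3(BJ)/def2-SVP in the gas phase. The geometry's own level has a 9.8 kcal/mol reaction energy between the minima at the two ends of the path, in electronic energy at B3LYP-D3(BJ)/def2-SVP in the gas phase. The two sides show a -1.8 kcal/mol reaction energy between the separate, relaxed molecules of the two sides, in electronic energy at ωB97M-V/def2-TZVP//B3LYP-D3(BJ)/def2-SVP in the gas phase. The blind forecast of 2.0 kcal/mol for the reaction energy in electronic energy between the separate, relaxed molecules of the two sides at ωB97M-V/def2-TZVP//B3LYP-D3(BJ)/def2-SVP in the gas phase was 3.8 kcal/mol too high.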